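Question: for the cycloaddition `Cl[C:2]([CH:7]=[CH2:6])=[CH2:3].O=C[C:4](Cl)=[CH2:1]>>O=C[C@:4]1(Cl)[CH2:3][C:2](Cl)=[CH:7][CH2:6][CH2:1]1`, how does the computed barrier differ from one level of theory to another when the geometries are kept?

Start with the structures as drawn. The diene `[CH2:6]=[CH:7][C:2](=[CH2:3])Cl` carries a chlorine atom on C2, an inner carbon of its four-carbon chain; its two ends, C3 and C6, are plain methylene groups, and C7 bears only hydrogen. The partner `[CH2:1]=[C:4](Cl)C=O` has one alkene, C1-C4. Its C4 carries both a chlorine atom and the aldehyde group, while C1 is an unsubstituted methylene end. In the product `O=C[C@@:4]1(Cl)[CH2:1][CH2:6][CH:7]=[C:2](Cl)[CH2:3]1` two new bonds are drawn: C6-C1 forms and C3-C4 forms. The bonds C6-C7, C2-C3 and C1-C4 each drop to a single bond, and C7-C2 rises to a double bond. The product is a cyclohexene in which C4 has become a stereocentre bearing chlorine and the aldehyde group. At the saddle point the reacting atoms form a ring of six atoms; the diene is s-cis and the approach is endo. The saddle point and the minima on both sides were optimised at B3LYP-D3(BJ)/def2-SVP; all other levels are single points on those structures.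

How high is the barrier, and what does a change of level do to it? As for conventions, energies are given in electronic energy at B3LYP-D3(BJ)/def2-SVP in the gas phase, unless something else is named, and a barrier is counted from the separated molecules.

The shifts are told before the barriers. Within the geometry's own level there is one separable term: at B3LYP-D3(BJ)/def2-SVP, in electronic energy, the D3(BJ) dispersion term lowers the barrier, counted from the separated molecules, by 9.6 kcal/mol. Next, the other basis sets paired with the same functional name. Set against B3LYP-D3(BJ)/def2-SVP, B3LYP/6-31G(d)//B3LYP-D3(BJ)/def2-SVP raises the barrier, counted from the separated molecules, by 9.0 kcal/mol, both in electronic energy in the gas phase (this shift includes the effect of dropping the dispersion correction). Set against B3LYP-D3(BJ)/def2-SVP, B3LYP-D3(BJ)/def2-TZVP//B3LYP-D3(BJ)/def2-SVP raises the barrier, counted from the separated molecules, by 3.3 kcal/mol, both in electronic energy in the gas phase. Then the second functional name, one basis set after the other. Set against B3LYP-D3(BJ)/def2-SVP, ωB97X-D/def2-SVP//B3LYP-D3(BJ)/def2-SVP raises the barrier, counted from the separated molecules, by 4.8 kcal/mol, both in electronic energy in the gas phase. Set against B3LYP-D3(BJ)/def2-SVP, ωB97X-D/def2-TZVP//B3LYP-D3(BJ)/def2-SVP raises the barrier, counted from the separated molecules, by 7.7 kcal/mol, both in electronic energy in the gas phase.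

Which barriers stand behind these shifts? In the calculation, with the saddle point and the minima on both sides kept as optimised at B3LYP-D3(BJ)/def2-SVP, the barrier in electronic energy above the separated molecules in the gas phase comes to 9.1 kcal/mol at B3LYP-D3(BJ)/def2-SVP, 18.1 kcal/mol at B3LYP/6-31G(d), 18.7 kcal/mol at B3LYP/def2-SVP, 12.4 kcal/mol at B3LYP-D3(BJ)/def2-TZVP, 13.9 kcal/mol at ωB97X-D/def2-SVP and 16.8 kcal/mol at ωB97X-D/def2-TZVP.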